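`COc1ccc([C:1]#[N+:4][CH2-:9])cc1.FC(F)(F)[C:5]#[CH:6]`

As drawn, a para-methoxyphenyl ring sits on C1 of `[CH2-:9][N+:4]#[C:1]c1ccc(OC)cc1`. C1 is joined to N4, and N4 is joined to the methylene end C9, which carries the formal negative charge while N4 carries the positive one. The other partner is a terminal alkyne, with C6 bearing a hydrogen and C5 bearing the group that varies: trifluoromethyl in `C#CC(F)(F)F`, methyl in `C#CC`. In `COc1ccc([C:1]#[N+:4][CH2-:9])cc1.FC(F)(F)[C:5]#[CH:6]>>COc1ccc([C:1]2=[N:4][CH2:9][CH:6]=[C:5]2C(F)(F)F)cc1`, C1-C5 forms and C9-C6 forms. The product is a five-membered ring holding one nitrogen. The one change therefore sits directly on an atom that gains a bond.

The forecaster reasoned that the aryl ring with its methoxy group would feed electron density into the partner bearing C9, and that the barrier should depend on how well the alkyne could accept it. It expected the methyl group to leave the alkyne a poor acceptor. It expected the trifluoromethyl group to pull down the accepting orbital and to concentrate its coefficient on C6. The forecaster concluded that the trifluoromethyl member would have the lower barrier, and it also guessed how wide the gap would be.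

What follows is electronic energy at ωB97M-V/def2-TZVP on geometries from B3LYP-D3(BJ)/def2-SVP in the gas phase wherever nothing else is named, with each barrier counted from the separated molecules. On the direction of the effect, the blind forecast that the trifluoromethyl member would have the lower barrier holds: the barrier in electronic energy above the separated molecules at ωB97M-V/def2-TZVP//B3LYP-D3(BJ)/def2-SVP in the gas phase for the methyl member, 10.0 kcal/mol, is higher than that for the trifluoromethyl member, 1.0 kcal/mol. The blind forecast of 4.0 kcal/mol for the gap by which the trifluoromethyl member would lie below the other, both barriers taken in electronic energy above the separated molecules at ωB97M-V/def2-TZVP//B3LYP-D3(BJ)/def2-SVP in the gas phase, came out 5.0 kcal/mol too small. In the calculation, the barrier in electronic energy above the separated molecules at ωB97M-V/def2-TZVP//B3LYP-D3(BJ)/def2-SVP in the gas phase of the trifluoromethyl member lies 9.0 kcal/mol below that of the methyl member. For comparison, the barrier in electronic energy above the separated molecules at B3LYP-D3(BJ)/def2-SVP in the gas phase for the methyl member, 7.3 kcal/mol, is higher than that for the trifluoromethyl member, -2.7 kcal/mol.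

Each member's transition state can now be read bond by bond. The new bond at C5 is C1-C5. The bond orders are of Wiberg's kind, in the IAO basis, at B3LYP-D3(BJ)/def2-SVP. For this bond on the substituted carbon, the two members are about the same in the C1-C5 distance and the share of its change in bond order that C1-C5 has made, all at the transition state. The other new bond, C9-C6, forms at C6, the carbon that carries the hydrogen. C9-C6 at the transition state of the methyl member, 2.40 Å, is shorter than that bond at the transition state of the trifluoromethyl member, 2.51 Å. In terms of bond order, C9-C6 has covered 22% of the way to its product bond order at the transition state of the methyl member, and C9-C6 has covered 17% of the way to its product bond order at the transition state of the trifluoromethyl member.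

Next, the two new bonds can be set against each other within each member. C1-C5 at the transition state of the methyl member, 2.51 Å, is longer than C9-C6, 2.40 Å, and at the transition state of the methyl member, C9-C6 and C1-C5 are about equally far along. C1-C5 at the transition state of the trifluoromethyl member, 2.52 Å, and C9-C6, 2.51 Å, are about the same, and C9-C6 and C1-C5 are about equally far along at the transition state of the trifluoromethyl member. The transition state is early in both members. Both members end in the ring drawn above, and the reaction energy in electronic energy between the separate, relaxed molecules of the two sides at ωB97M-V/def2-TZVP//B3LYP-D3(BJ)/def2-SVP in the gas phase for the methyl member, -92.6 kcal/mol, is higher than that for the trifluoromethyl member, -100.9 kcal/mol.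

Does the C9-C6 distance at the transition state go along with the barrier here?

In this pair the lower barrier in electronic energy above the separated molecules at ωB97M-V/def2-TZVP//B3LYP-D3(BJ)/def2-SVP in the gas phase goes with the longer C9-C6 distance at the transition state.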